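`C1CCC([C@H:3]2O[CH2:5][CH:9]=[CH:1]2)C1`

Notes to self on one step, starting from the drawing. C3 carries the cyclopentyl group and one hydrogen, H3, and it is bonded to the ring oxygen and to C1. That same oxygen is also bonded to C5, which carries two hydrogens, one of them H5. C5 is joined to C9, and C9 and C1 are the two carbons of the ring double bond. So each hydrogen that matters sits on a carbon next to the oxygen, and each of those carbons also sits next to one end of the double bond. The only substituent on the ring is the cyclopentyl group, on C3.

Here is the reaction as drawn: `C1CCC([C@H:3]2O[CH2:5][CH:9]=[CH:1]2)C1>>C1CCC([c:3]2o[cH:5][cH:9][cH:1]2)C1.[H][H]`

As drawn, from left to right, this step is a loss of dihydrogen from a five-membered ring (a 1,4-elimination across the ring).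

Reading the two sides against each other gives the bond changes. H3 and H5 end up bonded to each other, so H3-H5 forms. Two bonds break, H3-C3 and C5-H5. Inside the ring, C3-C1 rises to a double bond, C9-C5 rises to a double bond, and C1-C9 drops to a single bond. The oxygen stays bonded to C3 and C5, C5 keeps its other hydrogen, and no bond of the cyclopentyl group changes. C3 is a stereocentre in the drawn reactant and has lost that status in the drawn product.

Now, what might one guess from the structures alone? The forecaster pictured H3 and H5 leaving in a single cyclic transition state with no intermediate, and it expected a path in one stage. The forecaster argued that the two hydrogens would have to come close while both carbon-hydrogen bonds were already stretched, and it expected a high barrier from that. The forecaster thought that the cyclopentyl group and the oxygen at C3 would weaken H3-C3 relative to C5-H5, but it was mistaken about the oxygen, which is bonded to C3 and C5 alike. It expected H3-C3 to change before C5-H5 along the path. The forecaster pictured both carbon-hydrogen bonds and the new hydrogen-hydrogen bond as roughly equally far changed at the saddle point, and it expected a central transition state.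

Time to walk the path, from the reactant end onward. The level is B3LYP-D3(BJ)/def2-SVP in the gas phase and the energies are given in electronic energy, unless something else is named; a barrier is counted from the minimum at the reactant end of the path. Bond orders are Wiberg bond orders in the IAO basis. The three bonds around the two hydrogens are the ones to watch all the way, and the questions to keep in mind are how many stages there are, where the saddle point lies, and how the two carbon-hydrogen bonds relate to each other.

How many stages, then? The blind forecast that the path would run in one stage holds: the path runs in one stage.

Where along the way is the top of the climb? The transition state comes at 37% of the stretch of the path in which the bonds change. Look at the two hydrogens and their carbons there: at 37% of the stretch of the path in which the bonds change the electronic energy at B3LYP-D3(BJ)/def2-SVP in the gas phase is 50.3 kcal/mol above the minimum at the reactant end of the path, with H3-H5 at 1.06 Å (bond order 0.42), H3-C3 at 1.52 Å (0.45), C5-H5 at 1.49 Å (0.47).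

The height of that climb matters next. The calculation arrives at a 50.3 kcal/mol barrier in electronic energy above the minimum at the reactant end of the path at B3LYP-D3(BJ)/def2-SVP in the gas phase. Right beside it stands a 53.2 kcal/mol barrier in electronic energy above the minimum at the reactant end of the path at ωB97M-V/def2-TZVP//B3LYP-D3(BJ)/def2-SVP in the gas phase. The blind forecast of 47.0 kcal/mol for the barrier in electronic energy above the minimum at the reactant end of the path at B3LYP-D3(BJ)/def2-SVP in the gas phase was 3.3 kcal/mol too low.

For the position of the saddle point within the bond changes, the blind forecast that the transition state would be central holds: judged by how far the bond changes have come, the transition state is central.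

Now the two carbon-hydrogen bonds, taken one at a time. H3-C3 is half changed at 37% of the stretch of the path in which the bonds change. C5-H5 is half changed at 38% of that stretch. H3-C3 and C5-H5 are about equally far along at the transition state. As for their sequence, the blind forecast that H3-C3 would change before C5-H5 along the path does not hold: along the path H3-C3 and C5-H5 change together.

And the bond growing between the two hydrogens, how does it compare on the same scale? H3-H5 is half changed at 41% of the stretch of the path in which the bonds change. Along the path H3-C3 and H3-H5 change together.

What do the same three bonds look like on the far side of the saddle point? At 79% of the stretch of the path in which the bonds change the electronic energy at B3LYP-D3(BJ)/def2-SVP in the gas phase is 32.1 kcal/mol above the minimum at the reactant end of the path, with H3-H5 at 0.78 Å (bond order 0.87), H3-C3 at 1.94 Å (0.08), C5-H5 at 1.93 Å (0.09).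

The point at 79% of that stretch is not the path's end: its energy stands 21.6 kcal/mol above the minimum at the product end of the path. The whole step comes out with a 10.5 kcal/mol reaction energy in electronic energy between the minima at the two ends of the path at B3LYP-D3(BJ)/def2-SVP in the gas phase.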